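`C[C:9](=O)[N:7](N)[CH:8]=O`

Student: Which bonds change in this step, and how high is its barrier?

Tutor: Start with the groups on the drawing. N7 carries three of them: an amino group, an acetyl group attached through C9, and a formyl group attached through C8. C8 bears the hydrogen H8 and a doubly bonded oxygen, while C9 bears a methyl group and a doubly bonded oxygen. The reactant is therefore a hydrazine with two acyl groups on the same nitrogen, and this one molecule gives two: `C[C:9](=O)[N:7](N)[CH:8]=O>>C[CH:9]=O.N[N:7]=[C:8]=O`. A class here gathers steps in which the same bonds change; in this step a carbon-hydrogen bond forms, a carbon-hydrogen bond breaks, a carbon-nitrogen bond breaks and a carbon-nitrogen single bond becomes a double bond; its fellow members are steps that start from one molecule, from two public data sets, recomputed here. Membership goes by the changing bonds and by which of them share an atom, not by what else the molecule bears; the largest member has 10 non-hydrogen atoms.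

Now take the changes one at a time, beginning with the hydrogen. H8 is the atom that moves between the two carbonyl carbons: C8-H8 breaks and C9-H8 forms. N7-C9 breaks, which separates the acetyl carbon from the nitrogen. N7-C8 rises to a double bond. At the saddle point, C8, H8, C9 and N7 make up a ring of four atoms. One product is the aldehyde `C[CH:9]=O`, whose C9 now bears the former H8. The other is the isocyanate `N[N:7]=[C:8]=O`, whose C8 now has double bonds to both N7 and oxygen.

In this class one molecule passes through the saddle point; level, geometries and harmonic frequencies: B3LYP-D3(BJ)/def2-SVP, gas phase; both barriers count from the minimum at the reactant end of the path. Vibrations keep half a quantum each even at absolute zero: the zero-point energy; its change on the way to the saddle point goes into the barrier. A correction of -4.0 kcal/mol leads from this step's barrier of 69.7 kcal/mol in electronic energy to 65.7 kcal/mol with zero-point energy. The class is counted over 83 steps: their median correction is -4.1 kcal/mol, and four in five of them fall between -5.1 kcal/mol and -3.6 kcal/mol; the step told here lies inside that range. A margin of 1.0 kcal/mol around the electronic barrier less 4.1 kcal/mol took in at least four in five of these steps: keep it for a further step. On this step the rule predicts 65.6 kcal/mol, the calculation finds 65.7 kcal/mol, 0.1 kcal/mol away, inside the margin.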